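At the reactant end of the path every bond still stands as drawn, and the molecule is `CC(C)(C)O/[CH:9]=[CH:5]/[CH2:2][N:8]=[N+:1]=[N-:6]`. Across the step it becomes `CC(C)(C)O[C@H:9]([CH:5]=[CH2:2])[N:6]=[N+:1]=[N-:8]`. As drawn, from left to right, this step is a [3,3]-sigmatropic shift of an allylic azide (Winstein rearrangement).

What is joined to what in the reactant? A tert-butoxy group sits on C9 through its oxygen. C9 carries one hydrogen and is double-bonded to C5. C5 carries one hydrogen and a single bond to C2, a methylene carbon. C2 holds the azide group through N8. N1 is the central nitrogen of the azide, with the formal positive charge, and N6 is its terminal nitrogen, with the formal negative charge. Read along the chain, the reacting atoms run N6, N1, N8, C2, C5, C9, and the two ends of that chain, N6 and C9, are unbonded in the reactant.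

Which bonds are made and which are broken? One bond forms: N6-C9, between the terminal nitrogen and the carbon that carries the oxygen. One bond breaks: N8-C2, between the azide and the methylene carbon. In the same step C2-C5 rises to a double bond and C5-C9 drops to a single bond.

What becomes of the azide? In the product it is again a chain of three nitrogens with N1 at its centre. N6 is now the atom bonded to carbon, and N8 is the terminal nitrogen, with the formal negative charge. N1-N6 and N8-N1 are each drawn as double bonds in both structures.

What does the product carry at the reacting carbons? C9 bears the tert-butoxy oxygen, the azide through N6, one hydrogen and C5. These are four different groups, so C9 is a stereocentre, and the product is drawn with one configuration at it. C5 carries one hydrogen between C9 and C2. C2 carries two hydrogens and is the methylene end of a vinyl group.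

What stays untouched? No bond of the tert-butoxy group changes in the step, and its oxygen remains on C9 at both ends. Apart from that group and the azide, the three carbons of the chain carry hydrogens alone. C9 starts with a double bond to C5 and ends with single bonds alone, and it is the carbon that receives the azide.

Counted from the minimum at the reactant end of the path, the energies are electronic, at B3LYP-D3(BJ)/def2-SVP in the gas phase; how far a bond has come is measured by the share made of its change in Wiberg bond order from end to end of the path. 19.9 kcal/mol up to the saddle point, +2.9 kcal/mol from end to end of the path. The saddle point in numbers: N6-C9 2.25 Å (bond order 0.26) and N8-C2 2.29 Å (bond order 0.25).

51%: so far, on the mean, the two forming and breaking bonds have come at the saddle point; over 47 steps of the class, computed alike, the median is 53%, and the middle eight tenths run from 50% to 54%: this step lies at the lower edge of that span, within a point of its end. These steps split at their median reaction energy, +3.7 kcal/mol: the less uphill half has its saddle points at a median of 50%, the other half at 54%: in this class the bonds have come less far at the saddle points of the less uphill steps; this step is of the less uphill half. Beside two other classes computed alike, from the most downhill on, each with its median reaction energy and the median of how far the bonds have come at its saddle points: 156 steps of the kind a 1,3-dipolar cycloaddition of a nitrile imine to an alkyne: -108.0 kcal/mol, 15%; 59 steps of the kind a 1,3-shift of boron from carbon to oxygen in an alpha-boryl ketone: -13.4 kcal/mol, 52%; this step's own class, 47 steps: +3.7 kcal/mol, 53%.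

Of every 100 steps of this step's class 0 have the bond in N6-C9's place further along at the saddle point, 94 the one in N8-C2's place, and in 6 the two are level or no call can be made; in this step N8-C2 is the further along. In this step's class the bonds have come within 3 points of the class's median in eight of ten or more of the steps: so much to allow for on a next step of the class; less far the less uphill that next step is.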